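What sits on or next to the reacting atoms of `C[C:2]1=[CH:5]CC[CH:3]=[CH:9]1.COC(=O)[C:7]#[C:8]C(F)(F)F>>COC(=O)[C:7]1=[C:8](C(F)(F)F)[C@@H:5]2CC[C@H:3]1[CH:9]=[C:2]2C`? The ring carries a methyl group on C2, and C2 stands next to C5. C5 and C3 each bear one hydrogen and the ring methylene chain. On the alkyne, C7 bears the ester group and C8 bears the trifluoromethyl group.

Which bonds have to change? Two bonds form, C5-C8 and C3-C7. C2-C9 rises to a double bond, C5-C2 drops to a single bond, and so does C9-C3. C8-C7 drops to a double bond. At the transition state the reacting atoms form a ring of six atoms.

As drawn, from left to right, this step is a Diels-Alder reaction with an alkyne as the dienophile.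

Turning an acyl group about its bond to the alkyne carbon can give more than one saddle point, and only one of them is given here, so its barrier is not shown to be the lowest; in a check of twelve reactions of ester and ketone alkynes (b3lyp-d3bj with def2-svp, three starts each, one group turned) two or three were found, the next about as high as the lowest on ten.

What might one expect from the drawings alone? The forecaster reasoned that a diene locked inside the ring should pay no conformational penalty. It reasoned that the ester and trifluoromethyl groups would leave both alkyne carbons electron-poor. The methyl group was thought to push density into the diene. The forecaster expected a barrier clearly below that of an unactivated alkyne. The forecaster argued that two sigma bonds replacing two pi bonds should make the reaction energy strongly negative. It judged that the bicyclic framework and a loss of the ester's conjugation would offset only some of that gain, but it was mistaken to assume that loss, since in the drawn product the ester is still conjugated with the C8-C7 double bond.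

Before any number means something, its terms must be fixed, and here energies are given in electronic energy at ωB97M-V/def2-TZVP//B3LYP-D3(BJ)/def2-SVP in the gas phase and a barrier is counted from the separated molecules, unless something else is named. How high is the saddle point, then? The climb comes out as an 11.1 kcal/mol barrier at ωB97M-V/def2-TZVP//B3LYP-D3(BJ)/def2-SVP in the gas phase, in electronic energy, above the separated molecules. The blind forecast of 19.0 kcal/mol for the barrier in electronic energy above the separated molecules at ωB97M-V/def2-TZVP//B3LYP-D3(BJ)/def2-SVP in the gas phase proved 7.9 kcal/mol too high.

Is a bare electronic energy the quantity one wants, though? The next correction brings a 12.2 kcal/mol barrier at ωB97M-V/def2-TZVP//B3LYP-D3(BJ)/def2-SVP in the gas phase, in electronic energy with zero-point energy, above the separated molecules. Thermal terms then give an 11.9 kcal/mol barrier at ωB97M-V/def2-TZVP//B3LYP-D3(BJ)/def2-SVP in the gas phase, in enthalpy, above the separated molecules. Going on to the quantity that governs equilibria, the calculation arrives at a 26.6 kcal/mol barrier at ωB97M-V/def2-TZVP//B3LYP-D3(BJ)/def2-SVP in the gas phase, in free energy (harmonic, 1 atm), above the separated molecules. A different handling of the soft vibrations yields a 26.9 kcal/mol barrier at ωB97M-V/def2-TZVP//B3LYP-D3(BJ)/def2-SVP in the gas phase, in free energy (low modes after Grimme, 1 atm), above the separated molecules.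

One question remains open here: what reference do these figures assume? The standard state of a free energy for dissolved species is the fixed reference concentration at which each species is taken to be present. On that reference the figure reads as a 24.7 kcal/mol barrier at ωB97M-V/def2-TZVP//B3LYP-D3(BJ)/def2-SVP in the gas phase, in free energy (harmonic, 1 M), above the separated molecules. With the soft vibrations handled the other way, the value stands as a 25.0 kcal/mol barrier at ωB97M-V/def2-TZVP//B3LYP-D3(BJ)/def2-SVP in the gas phase, in free energy (low modes after Grimme, 1 M), above the separated molecules.

How much hangs on the choice of method? With the saddle point and the minima on both sides kept as optimised at B3LYP-D3(BJ)/def2-SVP, the barrier in electronic energy above the separated molecules in the gas phase comes to 3.1 kcal/mol at B3LYP-D3(BJ)/def2-SVP, 8.2 kcal/mol at M06-2X/6-311+G(d,p), 5.7 kcal/mol at PBE0-D3(BJ)/def2-TZVP, 10.2 kcal/mol at ωB97X-D/6-311+G(d,p) and 11.1 kcal/mol at ωB97M-V/def2-TZVP. Taken as differences, from B3LYP-D3(BJ)/def2-SVP to PBE0-D3(BJ)/def2-TZVP//B3LYP-D3(BJ)/def2-SVP the barrier, counted from the separated molecules, rises by 2.6 kcal/mol; both barriers are in electronic energy in the gas phase. Likewise, from B3LYP-D3(BJ)/def2-SVP to M06-2X/6-311+G(d,p)//B3LYP-D3(BJ)/def2-SVP the barrier, counted from the separated molecules, rises by 5.1 kcal/mol; both barriers are in electronic energy in the gas phase. The third comparison is this one: from B3LYP-D3(BJ)/def2-SVP to ωB97X-D/6-311+G(d,p)//B3LYP-D3(BJ)/def2-SVP the barrier, counted from the separated molecules, rises by 7.1 kcal/mol; both barriers are in electronic energy in the gas phase.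

And the surroundings? With toluene around the molecules, the barrier, counted from the separated molecules, moves by 0.4 kcal/mol on the way from the gas phase into a conductor-like polarizable continuum model of toluene, at B3LYP-D3(BJ)/def2-SVP, in electronic energy: the two values count as about the same. In the other toluene model, the barrier, counted from the separated molecules, moves by 0.8 kcal/mol on the way from the gas phase into the SMD (solvation model based on density) continuum model of toluene, at B3LYP-D3(BJ)/def2-SVP, in electronic energy: the two values count as about the same. With acetonitrile around them, the barrier, counted from the separated molecules, moves by 0.9 kcal/mol on the way from the gas phase into a conductor-like polarizable continuum model of acetonitrile, at B3LYP-D3(BJ)/def2-SVP, in electronic energy: the two values count as about the same. The other acetonitrile model has it that the barrier, counted from the separated molecules, moves by 0.1 kcal/mol on the way from the gas phase into the SMD (solvation model based on density) continuum model of acetonitrile, at B3LYP-D3(BJ)/def2-SVP, in electronic energy: the two values count as about the same.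

Where does the step lead? The path ends in a -52.7 kcal/mol reaction energy at B3LYP-D3(BJ)/def2-SVP in the gas phase, in electronic energy, between the minima at the two ends of the path. The calculation reports a -55.7 kcal/mol reaction energy at ωB97M-V/def2-TZVP//B3LYP-D3(BJ)/def2-SVP in the gas phase, in electronic energy, between the minima at the two ends of the path. The step delivers a -64.2 kcal/mol reaction energy at ωB97M-V/def2-TZVP//B3LYP-D3(BJ)/def2-SVP in the gas phase, in electronic energy, between the separate, relaxed molecules of the two sides. The blind forecast of -45.0 kcal/mol for the reaction energy in electronic energy between the separate, relaxed molecules of the two sides at ωB97M-V/def2-TZVP//B3LYP-D3(BJ)/def2-SVP in the gas phase proved 19.2 kcal/mol too high.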